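The forecaster could see the drawn structures and the list of bonds that change; it could see no energy, no length and no bond order. The step as drawn is `C[C:4](C)(C1[C@@H:7](O)[C@@H:6]1O)[OH:1]>>C[C:4]1(C)[C@@H]([CH:6](O)[OH:1])[C@@H:7]1O`. On the left, C4 carries two methyl groups, the hydroxyl oxygen O1 and one carbon of a three-membered ring whose other members are C7 and C6, each with its own hydroxyl group. On the right, C4 stands in a new three-membered ring with C7 and that same ring carbon, while C6 lies outside the ring and holds two oxygens, O1 and its own. C4-C7 forms, C6-O1 forms, C7-C6 breaks and C4-O1 breaks. The reacting atoms C4, C7, C6 and O1 form a ring of four atoms at the transition state.

What can be reasoned from that much? The forecaster pictured a dyotropic-type exchange, with a hydroxyl group and a carbon trading places. At the transition state both new bonds should be partly made and both old bonds partly broken. The forecaster reasoned that a neutral exchange of this kind would be costly. It reasoned that no charge would be there to support the loosening bonds. It also thought that the four-center geometry would force poor orbital overlap. The forecaster argued that the oxygen would have to migrate across space with no formal charge. The two methyl groups on C4 should ease the departure of the oxygen, and the hydroxyl groups should ease its arrival at C6. That help should offset the cost only in part. From this balance the forecaster inferred a figure for the barrier. It expected the carbon-carbon bond to form at a longer distance than the carbon-oxygen bond, and it guessed a value for each. It expected the transition state to lie midway between the two ends of the path.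

Each of these claims needs a number behind it, and the height of the pass comes first. Energies are given in electronic energy at ωB97M-V/def2-TZVP//B3LYP-D3(BJ)/def2-SVP in the gas phase, unless something else is named, and a barrier is counted from the minimum at the reactant end of the path. The calculation gives a 98.5 kcal/mol barrier in electronic energy above the minimum at the reactant end of the path at ωB97M-V/def2-TZVP//B3LYP-D3(BJ)/def2-SVP in the gas phase. The blind forecast of 52.0 kcal/mol for the barrier in electronic energy above the minimum at the reactant end of the path at ωB97M-V/def2-TZVP//B3LYP-D3(BJ)/def2-SVP in the gas phase came out 46.5 kcal/mol too low. For the step as a whole, the same treatment yields a reaction energy of -7.6 kcal/mol in electronic energy between the minima at the two ends of the path at ωB97M-V/def2-TZVP//B3LYP-D3(BJ)/def2-SVP in the gas phase.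

How long is the new carbon-carbon link at the saddle point? The finished ring has C4-C7 measuring 1.50 Å at the product end of the path, while the saddle point has C4-C7 measuring 2.67 Å at the transition state. The forecast of 2.15 Å for C4-C7 came out 0.52 Å too short. And the new carbon-oxygen link? The finished molecule has C6-O1 measuring 1.40 Å at the product end of the path, and the saddle point has C6-O1 measuring 1.62 Å at the transition state. The forecast of 2.05 Å for C6-O1 came out 0.43 Å too long.

The two old bonds deserve the same scrutiny. The reactant has C7-C6 measuring 1.51 Å at the reactant end of the path and C4-O1 measuring 1.43 Å. The saddle point has C7-C6 measuring 2.54 Å at the transition state and C4-O1 measuring 1.72 Å.

Distances alone cannot tell what is happening to the electrons, so two further quantities have to be brought in. Here by bond order is meant the Wiberg bond order in the IAO basis, by charge the IAO charge, at B3LYP-D3(BJ)/def2-SVP. Where does charge go on the two carbons of the opening ring bond? The reactant has C7 with a charge of 0.06 e at the reactant end of the path and C6 with a charge of 0.04 e. The saddle point has C7 with a charge of -0.40 e at the transition state and C6 with a charge of 0.28 e. The other pair of atoms needs checking too. The reactant has O1 with a charge of -0.56 e at the reactant end of the path and C4 with a charge of 0.25 e, and the saddle point has O1 with a charge of -0.41 e at the transition state and C4 with a charge of 0.23 e.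

What exists of each bond at the top of the pass? The new bonds show a C4-C7 bond order of 0.13 and a C6-O1 bond order of 0.68. The old bonds show a C7-C6 bond order of 0.05 and a C4-O1 bond order of 0.60. How far has each one travelled? C4-C7 has covered 14% of the way to its product bond order, and C6-O1 has covered 70% of the way to its product bond order. C7-C6 has covered 95% of the way to its product bond order, and C4-O1 has covered 38% of the way to its product bond order. On average the four forming and breaking bonds stand at 54% of their change in bond order.

Does the change come in separate parts? Along the path the bonds change in one stage. And the sequence within it? Along the path C4-C7 lags behind C7-C6, and along the path C4-O1 lags behind C7-C6. Along the path C6-O1 changes before C4-C7.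

One question remains, the place of the saddle point along the path. The blind forecast that the transition state would be central holds: the transition state is central.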